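A four-membered ring of reacting atoms: the forecaster thought of that at once on seeing the structures, and I keep its reasoning beside my own reading.

I read the drawing myself. The reactant is `[H]/N=[CH:8]\[C@@H:9](C)[CH2:7][O:6]O`. C9 carries a methyl group, the imine carbon C8 and the methylene carbon C7. C7 carries O6, and O6 carries the outer hydroxyl oxygen. The products are `C[CH:9]=[CH2:7]` and `[H]/N=[CH:8]\[O:6]O`. I set the two sides next to each other. C8-O6 forms. C9-C8 breaks. C7-O6 breaks. C9-C7 rises to a double bond. The atoms O6, C7, C9 and C8 close a ring of four at the saddle point. That much I commit to.

Now the forecaster's reasoning. The forecaster reasoned that overlap in so small a ring would be poor for the shifting oxygen. It reasoned that no group would be placed to relay electrons smoothly. The forecaster thought the imine carbon could accept the incoming oxygen, and it thought this would take something off the cost. The forecaster judged that the bonds traded on the two sides should about balance, so that the barrier would be set by the ring arrangement. It expected a barrier above that of a six-centre transfer. For the geometry, the forecaster pictured O6 about equally distant from C7 and C8. Both bonds to O6 should then be stretched, with the breaking one expected to be a little longer than the forming one. With making and breaking in balance, the forecaster expected a central transition state.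

Next, the geometry of the calculation. The saddle point shows lengths of 1.77 Å for C8-O6 and 1.89 Å for C9-C8 and 2.01 Å for C7-O6 at the transition state.

How far has each bond come? A convention is needed here: charges are IAO charges and bond orders are Wiberg bond orders in the IAO basis, at B3LYP-D3(BJ)/def2-SVP on the data set's geometries. On the forming bond: C8-O6 stands at 48% of its change in bond order at the transition state. On the carbon-carbon bond that breaks: C9-C8 stands at 48% of its change in bond order. On the carbon-oxygen bond that breaks: C7-O6 stands at 64% of its change in bond order. I compare the two bonds to O6: C7-O6 is further along than C8-O6 at the transition state. The remaining ring bond appears as C9-C7 with a bond order of 1.34 at the transition state. For the three bonds as a set: on average the three forming and breaking bonds stand at 53% of their change in bond order. The calculation also gives a synchronicity of 0.90 at the transition state.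

Now I need energies, and again a convention: what follows is electronic energy at B3LYP-D3/TZVP in the gas phase wherever nothing else is named, with each barrier counted from the reactant as the data set optimised it on its own. The energies are the RGD1 data set's own, at B3LYP-D3/TZVP; the set assigned the saddle point to this reaction with a trained classifier and reports no path followed from it at a DFT level; bond orders and charges are ours, at B3LYP-D3(BJ)/def2-SVP on the data set's geometries. The calculation gives a barrier of 72.9 kcal/mol in electronic energy at B3LYP-D3/TZVP in the gas phase (above the reactant as the data set optimised it on its own). Between the two sides it gives a reaction energy of 16.4 kcal/mol in electronic energy at B3LYP-D3/TZVP in the gas phase (between the molecules of the two sides, each as the data set optimised it on its own). At this level the calculation puts the reaction further uphill than the near balance that the forecaster expected. For the back reaction it gives a reverse barrier of 56.5 kcal/mol in electronic energy at B3LYP-D3/TZVP in the gas phase (above the separate products, each as the data set optimised it on its own).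

The verdicts, item by item. On the height: the blind forecast of 50.0 kcal/mol for the barrier in electronic energy at B3LYP-D3/TZVP in the gas phase (above the reactant as the data set optimised it on its own) came out 22.9 kcal/mol too low. On the forming bond to O6: the blind forecast of 1.95 Å for C8-O6 at the transition state came out 0.18 Å too long. On the breaking bond to O6: the forecast of 2.05 Å for C7-O6 came out 0.04 Å too long, which counts as a hit. On the place of the saddle point: the blind forecast that the transition state would be central holds: the transition state is central.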